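At the saddle point of `CO/[CH:6]=[CH:5]/[CH:9]=[CH2:3].C[C:8](C(=O)C(F)(F)F)=[CH2:7]>>CO[C@@H:6]1[CH:5]=[CH:9][CH2:3][CH2:7][C@@:8]1(C)C(=O)C(F)(F)F`, the reacting atoms form a ring of six atoms: C3, C9, C5 and C6 from the one molecule, C7 and C8 from the other. As drawn, from left to right, this step is a Diels-Alder reaction. The saddle point has an exo shape, with the trifluoroacetyl carbonyl group s-cis to the reacting C7-C8 double bond.

Which bonds change as drawn? C3-C7 forms and C6-C8 forms. C3-C9, C5-C6 and C7-C8 each drop to a single bond, and C9-C5 rises to a double bond. The methoxy group stands on C6; the methyl and trifluoroacetyl groups stand on C8.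

Where were the structures found? The saddle point and the minima on both sides were optimised at B3LYP-D3(BJ)/def2-SVP in gas phase. Every other level here is a single point on those geometries.

How high is the barrier at the geometry's own level? Energies are given in electronic energy at B3LYP-D3(BJ)/def2-SVP in the gas phase and a barrier is counted from the separated molecules, unless something else is named. The step has a 5.1 kcal/mol barrier above the separated molecules, in electronic energy at B3LYP-D3(BJ)/def2-SVP in the gas phase.

What do the other levels give for this same saddle point? The level that lacks the dispersion term comes to a 15.9 kcal/mol barrier above the separated molecules, in electronic energy at B3LYP/def2-SVP//B3LYP-D3(BJ)/def2-SVP in the gas phase. Now the basis sets. One single point carries a 4.5 kcal/mol barrier above the separated molecules, in electronic energy at B3LYP-D3(BJ)/6-31G(d)//B3LYP-D3(BJ)/def2-SVP in the gas phase. Another carries a 10.3 kcal/mol barrier above the separated molecules, in electronic energy at B3LYP-D3(BJ)/def2-TZVP//B3LYP-D3(BJ)/def2-SVP in the gas phase. Two further levels remain, each with a functional of its own. The first of them shows a 9.4 kcal/mol barrier above the separated molecules, in electronic energy at M06-2X/6-31G(d)//B3LYP-D3(BJ)/def2-SVP in the gas phase. The second shows a 9.6 kcal/mol barrier above the separated molecules, in electronic energy at ωB97X-D/def2-SVP//B3LYP-D3(BJ)/def2-SVP in the gas phase.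

What lies between the two sides of the step? The geometry's own level shows a reaction energy that comes to -36.7 kcal/mol between the separate, relaxed molecules of the two sides, in electronic energy at B3LYP-D3(BJ)/def2-SVP in the gas phase. The level that lacks the dispersion term shows a reaction energy that comes to -25.8 kcal/mol between the separate, relaxed molecules of the two sides, in electronic energy at B3LYP/def2-SVP//B3LYP-D3(BJ)/def2-SVP in the gas phase. Next comes a reaction energy that comes to -36.7 kcal/mol between the separate, relaxed molecules of the two sides, in electronic energy at B3LYP-D3(BJ)/6-31G(d)//B3LYP-D3(BJ)/def2-SVP in the gas phase. Then comes a reaction energy that comes to -27.5 kcal/mol between the separate, relaxed molecules of the two sides, in electronic energy at B3LYP-D3(BJ)/def2-TZVP//B3LYP-D3(BJ)/def2-SVP in the gas phase. The two remaining levels show a reaction energy that comes to -43.5 kcal/mol between the separate, relaxed molecules of the two sides, in electronic energy at M06-2X/6-31G(d)//B3LYP-D3(BJ)/def2-SVP in the gas phase and a reaction energy that comes to -44.6 kcal/mol between the separate, relaxed molecules of the two sides, in electronic energy at ωB97X-D/def2-SVP//B3LYP-D3(BJ)/def2-SVP in the gas phase.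

How far does each barrier stand from the one at the geometry's own level? As for the dispersion term, at B3LYP-D3(BJ)/def2-SVP, in electronic energy, the D3(BJ) dispersion term lowers the barrier, counted from the separated molecules, by 10.8 kcal/mol. On the basis sets, going from B3LYP-D3(BJ)/def2-SVP to B3LYP-D3(BJ)/6-31G(d)//B3LYP-D3(BJ)/def2-SVP, in electronic energy in the gas phase, moves the barrier, counted from the separated molecules, by 0.6 kcal/mol: the two values count as about the same. For the other basis set, going from B3LYP-D3(BJ)/def2-SVP to B3LYP-D3(BJ)/def2-TZVP//B3LYP-D3(BJ)/def2-SVP, in electronic energy in the gas phase, raises the barrier, counted from the separated molecules, by 5.2 kcal/mol. Of the two remaining levels, going from B3LYP-D3(BJ)/def2-SVP to M06-2X/6-31G(d)//B3LYP-D3(BJ)/def2-SVP, in electronic energy in the gas phase, raises the barrier, counted from the separated molecules, by 4.3 kcal/mol. For the second of them, going from B3LYP-D3(BJ)/def2-SVP to ωB97X-D/def2-SVP//B3LYP-D3(BJ)/def2-SVP, in electronic energy in the gas phase, raises the barrier, counted from the separated molecules, by 4.5 kcal/mol. Outside that comparison, for steps of this kind the more reliable ωB97M-V/def2-TZVP puts the reaction energy about 10 kcal/mol lower than B3LYP-D3(BJ)/def2-TZVP does, which would make it about -38 kcal/mol for this step. ωB97M-V/def2-TZVP also gives this step a barrier of 14.7 kcal/mol.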